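A: The forecaster saw the structures, the bonds that change and what was asked, and it saw no number of the calculation. The step as drawn is `CNCC(=O)Nc1cc(OC)ccc1[C:4](c1ccc2c(c1)C=CC(C)(C)O2)=[CH2:8].C[N:3](C)[CH2:9]>>CNCC(=O)Nc1cc(OC)ccc1[C:4](c1ccc2c(c1)C=CC(C)(C)O2)[CH2:8][CH2:9][N:3](C)C`. OrbMol v2, a neural network potential, gave the structures and energies.

B: The drawing shows an addition of a carbon radical to the methylene end of a vinyl arene.

A: C9 carries N3 with its two methyl groups. C8 is the methylene end, double-bonded to C4, and C4 carries the two ring systems. C8-C9 forms, and in the product C4 bears the unpaired electron.

B: What did the forecaster make of the radical?

A: The forecaster reasoned that the nitrogen lone pair should donate into the singly occupied orbital at C9 and make that radical strongly nucleophilic.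

B: And the alkene?

A: It was expected to offer a low-lying acceptor orbital through its aryl groups, and the forecaster thought they would delocalise the developing spin at C4.

B: How did that reach a bond length?

A: The forecaster argued that the step should be clearly exothermic because a sigma bond would replace a pi bond and the product radical should be well delocalised. The forecaster concluded that the transition state should be early, with the forming C8-C9 bond long.

B: And the barrier?

A: The forecaster thought that bond reorganisation should be the lesser part of it. It reasoned that bringing two species together should cost translational and rotational entropy, and that this penalty should dominate the free energy barrier.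

B: Then the calculation. What are its terms?

A: For the energies, the scale is gas-phase free energy (Grimme, 1 M), and a barrier counts from the separated molecules, save where noted.

B: What does the step give overall?

A: The step comes with a -13.5 kcal/mol reaction energy, between the separate, relaxed molecules of the two sides. Only one starting conformer was followed. The energy of the separated reactants was raised by four tenths of a kcal/mol, a correction fitted to DFT for this class.

B: How high is the climb?

A: The calculation finds a barrier of 11.8 kcal/mol. The blind forecast of 12.0 kcal/mol for the barrier came out 0.2 kcal/mol too high, which counts as a hit.

B: Now the geometry. Which bonds besides the new one are worth a look?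

A: C8-C4 is drawn double in the reactant and drops to a single bond in the product, while N3-C9 is drawn single on both sides. The optimised reactants have C8-C4 measuring 1.33 Å at the reactant end of the path and N3-C9 measuring 1.37 Å. On the product side stand C8-C4 measuring 1.50 Å at the product end of the path, N3-C9 measuring 1.45 Å and C8-C9 measuring 1.55 Å.

B: And the saddle point?

A: The transition state has C8-C4 measuring 1.36 Å at the transition state and N3-C9 measuring 1.38 Å, and the new bond appears with C8-C9 measuring 2.33 Å. The forecast of 2.40 Å for C8-C9 came out 0.07 Å too long, which counts as a hit. The potential learned from ωB97M-V/def2-TZVPD.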